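`C[Si](C)(C)[N:2]=[N+:4]=[N-:8].c1cc([C:9]#[CH:5])ccn1>>C[Si](C)(C)[n:2]1[n:4][n:8][cH:5][c:9]1-c1ccncc1`

`N#CC[N:2]=[N+:4]=[N-:8].c1cc([C:9]#[CH:5])ccn1>>N#CC[n:2]1[n:4][n:8][cH:5][c:9]1-c1ccncc1`

As drawn, from left to right, either reaction is a 1,3-dipolar cycloaddition of an azide to an alkyne.

The trimethylsilyl member and the cyanomethyl member share one alkyne: a pyridine ring that carries an ethynyl group on the ring carbon opposite the ring nitrogen. C9 is the alkyne carbon bonded to the pyridine ring, C5 is the terminal alkyne carbon and bears a hydrogen, and a triple bond joins the two. Both members also share the azide chain of three nitrogens: N2 is double-bonded to N4, N4 carries a positive formal charge and is double-bonded to N8, and N8 carries a negative formal charge. In each reaction two bonds form: N2-C9 and N8-C5. No bond breaks outright: N2, N4 and N8 remain a connected chain, and C9 stays bonded to C5. The one group that is changed sits directly on N2, an atom that takes part in a new bond. In the trimethylsilyl member, N2 is bonded to a silicon atom bearing three methyl groups; in the cyanomethyl member, N2 is bonded to a methylene carbon bearing a cyano group. Each product is a triazole, a five-membered ring of three nitrogens and two carbons. Around that ring the atoms run N2, N4, N8, C5, C9; the changed group stays on N2, the pyridine ring on C9 and the hydrogen on C5.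

The barriers are given in electronic energy, in the gas phase; for either member a barrier is the height above the separated molecules; two barriers that lie 1.0 kcal/mol or less apart count as too close to call; each structure is the one optimised at B3LYP-D3(BJ)/def2-SVP, whatever the level of its energy. At M06-2X/def2-TZVP the barrier is 23.1 kcal/mol for the trimethylsilyl member and 20.1 kcal/mol for the cyanomethyl member; the gap is 3.0 kcal/mol, and the lower barrier is the cyanomethyl member's. The trimethylsilyl member comes to a barrier of 20.2 kcal/mol at ωB97M-V/def2-TZVP, the cyanomethyl member to one of 17.3 kcal/mol, a gap of 2.9 kcal/mol with the cyanomethyl member as the lower. Set against M06-2X/def2-TZVP, ωB97M-V/def2-TZVP moves the trimethylsilyl member's barrier by -2.9 kcal/mol and the cyanomethyl member's by -2.8 kcal/mol; the gap between the two, counted as the cyanomethyl member's barrier less the trimethylsilyl member's, changes from -3.0 kcal/mol to -2.9 kcal/mol, by 0.1 kcal/mol. Across 510 counted pairs of 385 reactions in this class, barriers move by 2.6 kcal/mol in the median, gaps by 0.1 kcal/mol, each taken without its sign; in eight of ten pairs the gap moves by 0.3 kcal/mol at most; where the gap is called at M06-2X/def2-TZVP, in 275 pairs, the order holds at ωB97M-V/def2-TZVP in 258, turns in none and is too close to call in 17; this pair is one of those counted. Turning to a further pair of the class, the gap at ωB97M-V/def2-TZVP is estimated as the gap at M06-2X/def2-TZVP, plus or minus 0.3 kcal/mol in eight cases of ten; a barrier by itself moves by 2.6 kcal/mol in the median, at least twice as far as a gap (0.1 kcal/mol); how true either level is lies outside these numbers. For this pair the gap's move is 0.1 kcal/mol: within the 0.3 kcal/mol that covers eight cases of ten; the order of the two holds, with the cyanomethyl member the lower at M06-2X/def2-TZVP as at ωB97M-V/def2-TZVP.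

How often such an estimate holds was counted on some computed cases of the class; for further cases it may hold less often.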